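Look at the board and take in the whole reaction: `C[C:4]#[N+:5][O-:9].CC/[CH:2]=[CH:8]/[N+](=O)[O-]>>CC[C@@H:2]1[O:9][N:5]=[C:4](C)[C@H:8]1[N+](=O)[O-]`.

Which bonds have to be made? Two bonds form, C4-C8 and O9-C2. And which have to be broken? No bond breaks outright. C4-N5 starts as a triple bond and ends as a double bond, and C8-C2 drops to a single bond. N5-O9 is drawn as a single bond on both sides of the arrow.

Now, who is who? The left-hand partner is a nitrile oxide. Its carbon, C4, carries a methyl group and is triply bonded to N5, and N5 holds O9. N5 bears a formal plus charge and O9 a formal minus charge. You can read this partner as a chain of three heavy atoms with C4 and O9 at its ends. The right-hand partner is an alkene. C2 carries an ethyl group, C8 carries a nitro group, and each of the two carbons keeps one hydrogen.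

What do you get when you join the two ends of the chain to the two alkene carbons? Walk around the product as drawn: C4, N5, O9, C2, C8, and back to C4. That is a five-membered ring, with the oxygen and the nitrogen as neighbours.

Which end goes to which carbon? O9 is bonded to C2, the carbon with the ethyl group, and C4 is bonded to C8, the carbon with the nitro group. The methyl group stays on C4, and the nitro group comes through intact on C8. In the product, N5 and O9 carry no formal charge, and C4-N5 is the one double bond in the ring. C2 and C8 now each carry four different groups, so the product has two stereocentres.

And the saddle point between these structures? There the reacting atoms form a ring of five atoms.

Each number in a solvent rests on single points at the gas-phase geometries, in electronic energy at B3LYP-D3(BJ)/def2-SVP, and is set against the gas phase; the barrier is counted from the complex of the two partners; up to 0.5 kcal/mol counts as about the same.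

For this saddle point the calculation gives a barrier of 15.6 kcal/mol in the gas phase.

For acetonitrile, the conductor-like model lowers the barrier by 0.8 kcal/mol; SMD lowers it by 0.6 kcal/mol.

For toluene, the conductor-like model lowers the barrier by 0.4 kcal/mol; SMD raises it by 0.3 kcal/mol: both count as about the same as in the gas phase.

Between the two solvents in the conductor-like model the barrier differs by 0.4 kcal/mol, which counts as about the same.

Charges are IAO charges.

The labelled atoms as drawn are C4, N5 and O9 of the nitrile oxide and C2 and C8 of the alkene; at them C4-C8 and O9-C2 form, C8-C2 drops to a single bond and C4-N5 drops to a double bond.

At the transition state the labelled atoms bear about as much charge, signs aside, as at the reactant end of the path.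

Of every 100 steps computed alike whose labelled atoms bear about as much charge, signs aside, at the transition state, acetonitrile in the conductor-like model lowers the barrier in 51, leaves it about the same in 33 and raises it in 16: this step is one of the 51 with the lower barrier; in SMD acetonitrile lowers this step's barrier.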